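The forecaster thought at once of rings. I start where it started, with the open chain `C/[CH:5]=[N:7]/N[N:9]=[C:2]=O` and the bicycle `C[C@H:5]1[C:2](=O)[n:9]2[nH][n:7]21`. I read the chain. C5 carries a methyl group and is doubly bonded to N7. N7 is tied to an amino nitrogen. That nitrogen is tied to N9. N9 is doubly bonded to C2, and C2 carries the oxygen. I read the bicycle. C5-C2 forms. N9-N7 forms. C5-N7 drops to a single bond. N9-C2 drops to a single bond. So a four-membered ring closes, and it shares one edge with a three-membered ring made of nitrogen atoms alone.

Now the reasoning, step by step. The forecaster reasoned that both small rings should be costly to build. It thought that the ring of three nitrogens would pack lone pairs onto neighbouring atoms. The product was expected to lie high above the open chain. The forecaster concluded that the barrier should be very high. It reasoned that the transition state should look like the product and not like the relaxed chain.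

Then the distances. The forecaster argued that the two nitrogens share a neighbour and should therefore begin close to one another. It expected their gap to have closed a long way toward a single bond at the saddle point. The forecaster judged that forcing this nitrogen-nitrogen contact would be the main cost. For the two carbons it pictured a wider starting separation, and it expected a bond that would be substantially formed yet still stretched.

That is the forecast. I commit to it and move on to the calculation.

I take geometry to begin with. The reacting atoms form a ring of four atoms at the saddle point. The carbon pair is my opening question. The optimised structure has a C5-C2 distance of 1.61 Å at the transition state. On this carbon-carbon contact, the forecast of 2.00 Å for C5-C2 came out 0.39 Å too long. For reference, the closed ring ends with a C5-C2 distance of 1.53 Å at the product end of the path.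

Next the nitrogen pair. Here the saddle point shows an N9-N7 distance of 1.95 Å at the transition state. The forecast of 1.72 Å for N9-N7 came out 0.23 Å too short. The finished three-membered ring has an N9-N7 distance of 1.52 Å at the product end of the path.

How far has each bond come? I need a convention for that: charges are IAO charges and bond orders are Wiberg bond orders in the IAO basis. For the carbons, C5-C2 stands at 85% of its change in bond order at the transition state. For the nitrogens, N9-N7 stands at 50% of its change in bond order. I note the pair as a whole: on average the two forming bonds stand at 67% of their change in bond order. The two old double bonds I check as well, and I find a bond order of 1.17 for N9-C2 and a bond order of 1.08 for C5-N7. Where does that place the saddle point on the path? As to its position, the blind forecast that the transition state would be late holds: this is a late transition state.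

Now the energies. One convention before any of them: energies are given in electronic energy at B3LYP-D3(BJ)/def2-SVP in the gas phase, unless something else is named, and a barrier is counted from the minimum at the reactant end of the path. What does the bicycle cost against the chain? The computed answer is a 53.5 kcal/mol reaction energy in electronic energy between the minima at the two ends of the path at B3LYP-D3(BJ)/def2-SVP in the gas phase. How high is the climb? The calculation finds a 67.8 kcal/mol barrier in electronic energy above the minimum at the reactant end of the path at B3LYP-D3(BJ)/def2-SVP in the gas phase. Regarding that height, the blind forecast of 50.0 kcal/mol for the barrier in electronic energy above the minimum at the reactant end of the path at B3LYP-D3(BJ)/def2-SVP in the gas phase came out 17.8 kcal/mol too low. On the same geometries the more reliable ωB97M-V/def2-TZVP gives this step a reaction energy of +40.1 kcal/mol. ωB97M-V/def2-TZVP also gives this step a barrier of 61.1 kcal/mol, though there it is not clearly the better level.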